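`C[CH2:2][C:3](C)(NO[CH:6]=[O:4])[OH:9]`

Question: what barrier does the step below have at two levels of theory on one set of geometries, where does it stand in its class, and what allowance does that give for a next step of the class?

C3 carries a hydroxyl group, made of O9 and H9, a methyl group, an ethyl group and a nitrogen, and that nitrogen leads through an oxygen to the formate carbon C6: `C[CH2:2][C:3](C)(NO[CH:6]=[O:4])[OH:9]>>C[CH2:2][CH:6](ON[C:3](C)=[O:9])[OH:4]`. A carbon-carbon bond forms, a hydrogen-oxygen bond forms, a carbon-carbon bond breaks, a hydrogen-oxygen bond breaks, a carbon-oxygen single bond becomes a double bond and a carbon-oxygen double bond becomes a single bond: this step and the other members of its class, steps that start from one molecule, taken from two public data sets and computed anew, share this pattern of bonds. For the class it counts which bonds change and which of them share an atom, nothing else in the molecule; no member has more than 10 non-hydrogen atoms.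

The reactant is one open-chain molecule. C2 is the methylene carbon of the ethyl group, and it is bonded to C3. The nitrogen on C3 bears one hydrogen. C6 bears a hydrogen, the oxygen of the chain and the carbonyl oxygen O4. C2-C3 breaks and C6-C2 forms, which passes the ethyl group from C3 to C6. O9-H9 breaks and O4-H9 forms, which passes the hydroxyl hydrogen from O9 to O4. C3-O9 rises to a double bond and C6-O4 drops to a single bond. In the product, C3 is a carbonyl carbon bearing the methyl group and the nitrogen, and C6 bears the ethyl group, a hydrogen, the chain oxygen and a new hydroxyl group. At the saddle point the reacting atoms C2, C3, O9, H9, O4 and C6 form a ring of six atoms.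

Electronic energies in the gas phase, barriers from the minimum at the reactant end of the path; both levels on geometries from B3LYP-D3(BJ)/def2-SVP. At B3LYP/def2-SVP this step's barrier is 76.0 kcal/mol, at B3LYP-D3(BJ)/def2-SVP 74.7 kcal/mol: a move by -1.3 kcal/mol. Of its class 178 steps are computed alike: for them that move has a median of -0.9 kcal/mol, and eight of ten lie between -1.9 kcal/mol and 0.0 kcal/mol: this step lies inside that span. The class moves by -0.9 kcal/mol in the median, by less than its allowance; on a single step the median may help or not; for a next step of this class computed alike, add the class's median to its barrier at B3LYP/def2-SVP and allow 1.0 kcal/mol either way for the barrier at B3LYP-D3(BJ)/def2-SVP: of the steps counted, eight of ten or more bear that out. This step's own barriers, 76.0 kcal/mol at B3LYP/def2-SVP and 74.7 kcal/mol at B3LYP-D3(BJ)/def2-SVP, differ by 1.3 kcal/mol; the class's median added gives a sum of 75.1 kcal/mol, 0.4 kcal/mol away: within the allowance. The 178 steps counted include this step.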